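We start at the board with what sits around the reacting atoms. Here is the starting structure with its labels: `CO[C:8](=[CH:5]/[CH:2]=[CH2:11])/[CH:1]=[CH:7]\[CH3:10]`. A methoxy group stands on C8, the carbon in the middle of the chain. C8 has a double bond to C5 on one side and a single bond to C1 on the other. C5 carries the vinyl group C2-C11, and C1 has a double bond to C7. C7 in turn carries the methyl carbon C10, and H10 is one of the hydrogens on that methyl carbon. Counting along the chain from C10 we meet C7, C1, C8, C5, C2 and C11, seven carbons in a row.

Both paths share one change: H10-C10 breaks in each. The paths part at the atom that receives H10.

On the one-five hydrogen shift to E-alkene path, H10-C5 forms. We write it out: `C=C/[CH:5]=[C:8](OC)\[CH:1]=[CH:7]/[CH3:10]>>C=C[CH2:5]/[C:8](OC)=[CH:1]\[CH:7]=[CH2:10]`. C10-C7 rises to a double bond, C1-C8 rises to a double bond, C7-C1 drops to a single bond and C8-C5 drops to a single bond. The vinyl group on C5 stays as it is, and C5 ends up as a methylene carbon between that vinyl group and C8. The product is `C=C/C=C(\CC=C)OC`.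

On the one-seven hydrogen shift to EZ-alkenes path, H10-C11 forms, at the other end of the chain. The full change is `CO[C:8](=[CH:5]/[CH:2]=[CH2:11])/[CH:1]=[CH:7]\[CH3:10]>>CO[C:8](/[CH:5]=[CH:2]\[CH3:11])=[CH:1]/[CH:7]=[CH2:10]`. Here C10-C7 rises to a double bond, C1-C8 rises to a double bond, C5-C2 rises to a double bond, C7-C1 drops to a single bond, C8-C5 drops to a single bond and C2-C11 drops to a single bond. The product `C=C/C=C(\C=C/C)OC` has the same plain structure as the reactant, with C11 now the methyl carbon and C10 the methylene end.

The forecaster reasoned that the one-five shift would have to work over a tight span. It thought that the carbon framework would bend out of planarity on the way. The forecaster argued that the product of this path would keep only part of the conjugation, and that a transition state leading there would sit high. For the one-seven shift the forecaster pictured a helical transition state that would form with ease. It reasoned that the hydrogen would bridge the chain ends with less distortion, and that the product would keep its full conjugation. The forecaster reasoned that the one-seven shift would have the lower barrier, and that the gap between the paths would be a clear one.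

What follows is electronic energy at ωB97M-V/def2-TZVP on geometries from B3LYP-D3(BJ)/def2-SVP in the gas phase wherever nothing else is named, with each barrier counted from the reactant at its lowest located minimum. The order of the two barriers: the blind forecast that the one-seven hydrogen shift to EZ-alkenes path would have the lower barrier holds: the barrier in electronic energy above the reactant at its lowest located minimum at ωB97M-V/def2-TZVP//B3LYP-D3(BJ)/def2-SVP in the gas phase on the one-seven hydrogen shift to EZ-alkenes path, 28.2 kcal/mol, is lower than that on the one-five hydrogen shift to E-alkene path, 41.0 kcal/mol. The blind forecast of 8.0 kcal/mol for the gap by which the one-seven hydrogen shift to EZ-alkenes path would lie below the other, both barriers taken in electronic energy above the reactant at its lowest located minimum at ωB97M-V/def2-TZVP//B3LYP-D3(BJ)/def2-SVP in the gas phase, came out 4.8 kcal/mol too small. In the calculation, the barrier in electronic energy above the reactant at its lowest located minimum at ωB97M-V/def2-TZVP//B3LYP-D3(BJ)/def2-SVP in the gas phase of the one-five hydrogen shift to E-alkene path lies 12.8 kcal/mol above that of the one-seven hydrogen shift to EZ-alkenes path. For the fork we drew on the board, the one-seven hydrogen shift to EZ-alkenes path is favoured over the one-five hydrogen shift to E-alkene path, of the paths computed. Turning to the products, the reaction energy in electronic energy between the separate, relaxed molecules of the two sides at ωB97M-V/def2-TZVP//B3LYP-D3(BJ)/def2-SVP in the gas phase on the one-seven hydrogen shift to EZ-alkenes path, 0.0 kcal/mol, is lower than that on the one-five hydrogen shift to E-alkene path, 1.3 kcal/mol.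

Next we ask what the two saddle points look like. The charges are IAO charges and the bond orders are of Wiberg's kind, in the IAO basis, at B3LYP-D3(BJ)/def2-SVP. Along the way from reactant to product, the transition state is central in both paths. For the moving hydrogen on the one-seven path, at the transition state of the one-seven hydrogen shift to EZ-alkenes path, H10-C10 and H10-C11 are about equally far along. Laying the two saddle points next to each other, the two paths are about the same in the mean share of their change in bond order that the two forming and breaking bonds have made, the charge on H10 and the synchronicity, all at the transition state.

What differs between the paths is the carbon that receives H10, and we look at the charges on the carbons that share it. The one-five saddle point shows C10 with a charge of -0.37 e at the transition state of the one-five hydrogen shift to E-alkene path and C5 with a charge of -0.25 e. The one-seven saddle point shows C10 with a charge of -0.35 e at the transition state of the one-seven hydrogen shift to EZ-alkenes path and C11 with a charge of -0.36 e.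

One last look at the two barriers: the barrier in electronic energy above the reactant at its lowest located minimum at B3LYP-D3(BJ)/def2-SVP in the gas phase on the one-five hydrogen shift to E-alkene path, 39.5 kcal/mol, is higher than that on the one-seven hydrogen shift to EZ-alkenes path, 22.7 kcal/mol.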